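Take nothing on trust; begin where every bond still stands as drawn. One partner is `C[C:9]#[N+:7][O-:2]`: a methyl group on C9, a triple bond from C9 to N7, and O2 on N7, with a positive formal charge on N7 and a negative one on O2. The other is `O=C1C=C(Br)C(=O)[CH:5]=[CH:8]1`, a six-membered ring with two carbonyl groups, a bromine on one of its two ring double bonds, and hydrogens on both carbons of the other, C5 and C8. The product is `C[C:9]1=[N:7][O:2][C@@H:5]2C(=O)C(Br)=CC(=O)[C@H:8]12`.

What has to change to get from one side to the other? C9-C8 forms and O2-C5 forms. The triple bond of C9-N7 is drawn as a double bond in the product, and C8-C5 drops to a single bond. The reacting atoms C9, N7, O2, C5 and C8 make up a ring of five atoms at the transition state.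

That is all the drawings say. Three things remain open. Where on the way does the transition state lie? How high is it? And how far has each of the two new bonds come at a given point?

Two conventions are needed to read any answer. On bonds, by bond order is meant the Wiberg bond order in the IAO basis. On energies, unless something else is named, an energy here is an electronic energy at B3LYP-D3(BJ)/def2-SVP in the gas phase, and a barrier is counted from the complex of the two partners.

Now the reactant end. What must be known there is how far apart the two pairs of atoms are and what the energy is, and the computed path says that at 2% of the stretch of the path in which the bonds change the electronic energy at B3LYP-D3(BJ)/def2-SVP in the gas phase is 6.0 kcal/mol above the complex of the two partners, with C9-C8 at 2.60 Å (bond order 0.05), O2-C5 at 2.54 Å (0.06).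

Does an intermediate interrupt the way from here? According to the calculation, the path runs in one stage.

Where, then, is the top? On this path the transition state lies at 39% of the stretch of the path in which the bonds change, and judged by how far the bond changes have come, the transition state is early.

How far along does each new bond reach the middle of its change? For the carbon-carbon bond, C9-C8 is half changed at 49% of the stretch of the path in which the bonds change. For the oxygen-carbon bond, O2-C5 is half changed at 60% of that stretch.

Beyond both of these marks, the thing to check is what separates the four atoms and where the energy stands relative to the complex. The answer: at 77% of the stretch of the path in which the bonds change the electronic energy at B3LYP-D3(BJ)/def2-SVP in the gas phase is 3.9 kcal/mol below the complex of the two partners, with C9-C8 at 1.67 Å (bond order 0.83), O2-C5 at 1.89 Å (0.63).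

The height is still owed. At the level of the geometry the top of the path amounts to a 13.6 kcal/mol barrier in electronic energy above the complex of the two partners at B3LYP-D3(BJ)/def2-SVP in the gas phase. A sceptic asks for a second opinion on the same structures, and it comes as a 15.8 kcal/mol barrier in electronic energy above the complex of the two partners at ωB97M-V/def2-TZVP//B3LYP-D3(BJ)/def2-SVP in the gas phase.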